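Start with what sits on the reacting atoms in `c1coc(/[CH:8]=[CH:6]/[CH:7]=[CH2:5])c1.COC(=O)[CH:1]=[CH2:3]>>COC(=O)[C@@H:1]1[C@H:8](c2ccco2)[CH:6]=[CH:7][CH2:5][CH2:3]1`. The diene `c1coc(/[CH:8]=[CH:6]/[CH:7]=[CH2:5])c1` carries a furan ring on C8, and its other end, C5, is a bare methylene. The dienophile `COC(=O)[CH:1]=[CH2:3]` has a methoxycarbonyl group on C1, and C3 is its methylene end.

Now make one change. In `O=C(C(F)(F)F)[CH:1]=[CH2:3]` a trifluoroacetyl group stands on C1, and the diene stays as it was. Where does the change sit? Directly on a reacting atom, as you can see from the bonds that must form: C5-C3 and C8-C1. The new group is attached to C1, one end of C8-C1, and C3 is the neighbour of C1.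

So you have some questions to ask. What does the swap do to the barrier? What happens at C8-C1, the bond on the changed carbon? And does C5-C3 feel anything?

Take the barrier. To settle the terms, here the level is ωB97M-V/def2-TZVP//B3LYP-D3(BJ)/def2-SVP in the gas phase, energies are told in electronic energy and a barrier is measured from the separated molecules, save where something else is named. In the calculation, from the methoxycarbonyl member to the trifluoroacetyl member the barrier in electronic energy above the separated molecules at ωB97M-V/def2-TZVP//B3LYP-D3(BJ)/def2-SVP in the gas phase goes down by 5.0 kcal/mol, from 15.5 kcal/mol to 10.5 kcal/mol.

Now go to the transition states, where charges are IAO charges and bond orders are Wiberg bond orders in the IAO basis, at B3LYP-D3(BJ)/def2-SVP. Which of the two new bonds has come further, C8-C1 or C5-C3? C5-C3 is further along than C8-C1 at the transition state of the methoxycarbonyl member, and at the transition state of the trifluoroacetyl member, C5-C3 is further along than C8-C1.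

How evenly do the two bonds change? The synchronicity at the transition state of the trifluoroacetyl member, 0.38, is smaller than that at the transition state of the methoxycarbonyl member, 0.62.

How far have they come? The mean share of their change in bond order that the two forming bonds have made at the transition state of the trifluoroacetyl member, 28%, is smaller than that at the transition state of the methoxycarbonyl member, 34%, and the transition state is early in both members.

What about the charges on the reacting carbons? The two members are about the same in the charge on C5, the charge on C8 and the charge on C1, all at the transition state. Turn then to C3, the methylene end of the dienophile: the charge on C3 at the transition state of the methoxycarbonyl member, -0.24 e, is more negative than that at the transition state of the trifluoroacetyl member, -0.21 e.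

Where does the step end? The reaction energy in electronic energy between the separate, relaxed molecules of the two sides at ωB97M-V/def2-TZVP//B3LYP-D3(BJ)/def2-SVP in the gas phase for the methoxycarbonyl member, -42.9 kcal/mol, is lower than that for the trifluoroacetyl member, -41.6 kcal/mol.

Finally, here is one more pair of barriers for you to set beside the first: the barrier in electronic energy above the separated molecules at B3LYP-D3(BJ)/def2-SVP in the gas phase for the trifluoroacetyl member, 1.7 kcal/mol, is lower than that for the methoxycarbonyl member, 7.7 kcal/mol.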